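Look first at what sits on the reacting atoms in `C=N[CH:2]([OH:8])[NH:1][CH2:6]C`. C2 is a carbon that bears the hydroxyl oxygen O8, the amine nitrogen N1 and a second nitrogen that is doubly bonded to a methylene group. N1 bears a hydrogen and an ethyl group, whose methylene carbon is C6. The products are `[H]/[N:1]=[CH:2]\N=C` and `C[CH2:6][OH:8]`.

Which bonds have to change? C6-O8 forms, C6-N1 breaks and O8-C2 breaks, while C2-N1 rises to a double bond. The four reacting atoms N1, C2, O8 and C6 make a ring of four at the saddle point.

What would you guess from the drawing alone? The forecaster reasoned that O8 would have to reach C6 from the side on which N1 departs, so that the transfer could not use a collinear arrangement. It thought that the hydroxyl oxygen would be a poor nucleophile and that its bond to carbon would be costly to break, so it expected a high barrier. The forecaster argued that the lone pair on N1 could push toward C2 and help to expel O8. It expected the bond from oxygen to C2 to be stretched while the new bond to C6 would still be long and weak.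

The energies are electronic energies at B3LYP-D3/TZVP in the gas phase, each side as the set optimised it, each molecule on its own: the energies and the saddle point come from the RGD1 data set, which assigned the saddle point to this reaction with a trained classifier and reports no path followed from it at a DFT level. Ours are the bond orders (Wiberg, IAO basis) and the IAO charges, at B3LYP-D3(BJ)/def2-SVP on the set's geometries.

How long are the three bonds in the ring? The calculation gives 2.23 Å for C6-O8 and 2.17 Å for C6-N1 and 2.18 Å for O8-C2 at the transition state. On the forming bond: the forecast of 2.02 Å for C6-O8 is 0.21 Å shorter than the calculated value. On the breaking bond at C2: the forecast of 1.72 Å for O8-C2 is 0.46 Å shorter than the calculated value.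

How far has each bond come? In bond order, O8-C2 has made 77% of its change in bond order, and C6-O8 has made 41% of its change in bond order. On these two bonds: the blind forecast that O8-C2 would be further along than C6-O8 at the transition state holds: at the transition state, O8-C2 is further along than C6-O8. For the third bond, C6-N1 has made 62% of its change in bond order at the transition state. The calculation also gives a C2-N1 bond order of 1.58. Where does the saddle point stand between the two sides? Here on average the three forming and breaking bonds stand at 60% of their change in bond order, and this is a central transition state.

Where does the charge sit in the ring? The calculation puts -0.79 e on O8 at the transition state and 0.22 e on C2.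

Now the height. The calculation gives a barrier above the reactant that comes to 89.3 kcal/mol. On the barrier: the blind forecast of 58.0 kcal/mol for the barrier lies 31.3 kcal/mol under the calculated value. How do the two sides compare? The calculation gives a reaction energy that comes to 15.5 kcal/mol. For the way back it gives a reverse barrier of 73.9 kcal/mol above the separate products.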